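`Nc1n[cH:1][c:8]([CH3:4])[o:6]1`

Student: How much does the barrier of this methyl shift move when I change the level of theory?

Tutor: Begin with the bonds. C4-C8 breaks and C4-C1 forms. C4 is the methyl carbon, and in the reactant `Nc1n[cH:1][c:8]([CH3:4])[o:6]1` it stands on C8, the ring carbon bonded to the ring oxygen O6. C1 is the neighbouring ring carbon; it carries a hydrogen and is bonded to the ring nitrogen. The methyl group therefore moves from one ring carbon to the one beside it. In the product `NC1=N[C@@H:1]([CH3:4])[C-:8]=[O+:6]1` C1 holds both the hydrogen and the methyl group, while C8 is left with a formal negative charge and O6 is drawn with a formal positive charge. At the saddle point the reacting atoms C4, C8 and C1 form a ring of three atoms.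

The saddle point and the minima on both sides were optimised at B3LYP-D3(BJ)/def2-SVP in the gas phase. Every other level is a single point on those geometries. Two questions are open. How high is the climb to the saddle point at the geometry's own level? What do the other two levels make of it?

One convention comes before any energy: what follows is electronic energy at B3LYP-D3(BJ)/def2-SVP in the gas phase wherever nothing else is named, with each barrier counted from the minimum at the reactant end of the path.

For the migration of C4 the calculation gives a barrier in electronic energy above the minimum at the reactant end of the path at B3LYP-D3(BJ)/def2-SVP in the gas phase that comes to 78.2 kcal/mol. Next in line, the calculation gives a barrier in electronic energy above the minimum at the reactant end of the path at M06-2X/def2-TZVP//B3LYP-D3(BJ)/def2-SVP in the gas phase that comes to 74.0 kcal/mol. The third level yields a barrier in electronic energy above the minimum at the reactant end of the path at ωB97M-V/def2-TZVP//B3LYP-D3(BJ)/def2-SVP in the gas phase that comes to 72.8 kcal/mol.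

Now the reaction energies, in the same order of levels. Between reactant and product the calculation gives a 56.3 kcal/mol reaction energy in electronic energy between the minima at the two ends of the path at B3LYP-D3(BJ)/def2-SVP in the gas phase. The second level gives a 55.2 kcal/mol reaction energy in electronic energy between the minima at the two ends of the path at M06-2X/def2-TZVP//B3LYP-D3(BJ)/def2-SVP in the gas phase. The third gives a 52.6 kcal/mol reaction energy in electronic energy between the minima at the two ends of the path at ωB97M-V/def2-TZVP//B3LYP-D3(BJ)/def2-SVP in the gas phase.

That leaves your question, the shifts of the barrier. Set against B3LYP-D3(BJ)/def2-SVP, M06-2X/def2-TZVP//B3LYP-D3(BJ)/def2-SVP lowers the barrier, counted from the minimum at the reactant end of the path, by 4.2 kcal/mol, both in electronic energy in the gas phase. Set against B3LYP-D3(BJ)/def2-SVP, ωB97M-V/def2-TZVP//B3LYP-D3(BJ)/def2-SVP lowers the barrier, counted from the minimum at the reactant end of the path, by 5.4 kcal/mol, both in electronic energy in the gas phase.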